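`COC(=O)[N-:9]/[N+:2](C)=[N:4]/C.COC[C:6]#[CH:3]>>COC[C:6]1=[CH:3][N:9](C(=O)OC)[N:2](C)[N:4]1C`

`COC(=O)[N-:9]/[N+:2](C)=[N:4]/C.c1coc([C:6]#[CH:3])n1>>COC(=O)[N:9]1[N:2](C)[N:4](C)[C:6](c2ncco2)=[CH:3]1`

The two reactions shown share their class: either one, taken from left to right as drawn, is a 1,3-dipolar cycloaddition of an azimine to an alkyne.

The left-hand side of the methoxymethyl member and of the oxazol-2-yl member holds the same azimine, a chain of three nitrogens. N9 carries a methoxycarbonyl group and the formal negative charge, N2 carries a methyl group and the formal positive charge, and N4 carries a methyl group and is double-bonded to N2. Beside it stands a terminal alkyne, with its triple bond running from C3, which bears a hydrogen, to C6. The right-hand side of each reaction is one neutral molecule, built on a five-membered ring of N9, N2, N4, C6 and C3. Two bonds form, the same two in both members: N4-C6 and N9-C3. No bond is gone outright. N4-N2 drops to a single bond, C6-C3 drops to a double bond, and the formal charges on N9 and N2 are gone.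

The one group that changes stands on C6. In the methoxymethyl member it is a methylene carrying a methoxy group. In the oxazol-2-yl member it is a five-membered ring with one oxygen and one nitrogen, joined through the carbon between those two. On the left-hand side this group sits directly on an alkyne carbon, next to C3. On the right-hand side it sits directly on a ring carbon, next to both N4 and C3.

What is compared throughout is the electronic reaction energy in the gas phase; two reaction energies within 1.0 kcal/mol of each other are too close to call; otherwise the more negative one is named as the lower; both reaction energies are defined alike: the difference between the separate, relaxed molecules of the two sides, with the left-hand side subtracted; reactants and products keep the structures optimised at B3LYP-D3(BJ)/def2-SVP, at whichever level their energy is computed.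

The reaction energies at M06-2X/def2-TZVP are -62.4 kcal/mol (the methoxymethyl member) and -66.5 kcal/mol (the oxazol-2-yl member); the oxazol-2-yl member's reaction energy is the lower of the two, by 4.1 kcal/mol.

The methoxymethyl member's reaction energy at ωB97M-V/def2-TZVP amounts to -64.3 kcal/mol, the oxazol-2-yl member's to -68.7 kcal/mol; the two differ by 4.4 kcal/mol, with the oxazol-2-yl member the lower.

On paper, the oxazol-2-yl member's reaction forwards and the methoxymethyl member's backwards add up to an exchange, whose energy is the oxazol-2-yl member's reaction energy less the methoxymethyl member's.

The methoxymethyl member's reaction energy shifts by -1.9 kcal/mol between M06-2X/def2-TZVP and ωB97M-V/def2-TZVP; the oxazol-2-yl member's shifts by -2.2 kcal/mol; that takes the difference from -4.1 kcal/mol to -4.4 kcal/mol: a change of 0.3 kcal/mol.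

The count for this class covers 570 pairs built from 377 reactions: the median sizes are 2.8 kcal/mol for the shift of a reaction energy and 0.3 kcal/mol for the change of a difference; in eight pairs out of ten the change stays at 0.7 kcal/mol or less; of 473 pairs with a lower member at M06-2X/def2-TZVP, that member is still the lower at ωB97M-V/def2-TZVP in 444, the other one in none, and the call is too close in 29; this pair was itself counted.

On a further pair from this class, the difference at M06-2X/def2-TZVP serves as the estimate at ωB97M-V/def2-TZVP, to within 0.7 kcal/mol eight times out of ten; of the 473 ranked pairs the ranking survives in 444; the 0.3 kcal/mol of a difference compares with 2.8 kcal/mol for a reaction energy on its own: at least double; the accuracy of either level is not what these counts test.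

In this pair the difference changes by 0.3 kcal/mol, within the rule's 0.7 kcal/mol; at M06-2X/def2-TZVP as at ωB97M-V/def2-TZVP, the lower reaction energy belongs to the oxazol-2-yl member.

How often such an estimate holds was counted on some computed cases of the class; for further cases it may hold less often.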